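How high is the barrier for this step, `C[B:1](C)[CH2:4]/[CH:5]=[CH:2]\c1cccc(F)c1>>C[B:1](C)[C@@H:2](c1cccc(F)c1)[CH:5]=[CH2:4]`, and what does its transition state look like?

The forecaster pictured boron leaving the methylene carbon C4 and reaching over to C2 through its empty orbital. As drawn, from left to right, this step is a 1,3-borotropic shift of an allylboron compound.

Read the drawing from left to right with me. On the left, B1 carries two methyl groups and the methylene carbon C4. C4 is joined to C5, and C5 is joined by a double bond to C2, which bears a ring with one fluorine on it. On the right, B1 carries the same two methyl groups and C2, while C5 and C4 share the double bond and C4 is a terminal methylene end. So B1-C2 forms and B1-C4 breaks, C5-C2 drops to a single bond and C4-C5 rises to a double bond. Keep those labels in mind, for the rest of this answer hangs on them.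

Now let me take you through the reasoning from the structures alone. The forecaster reasoned that the reactant should draw stabilisation from the conjugation of its double bond with the ring. It reasoned that C2 would turn tetrahedral in the product and that this conjugation would be lost. The forecaster concluded that the step should be uphill and that the barrier should stand above that of a bare allyl group. A second effect was expected to pull the other way. The forecaster pictured an allyl fragment with anionic character at the transition state. It argued that a benzylic end with a fluorine on the ring should accept that charge well and that the saddle point should sit somewhat lower for it. The forecaster judged that a balance of these two effects would fix the height of the barrier. The forecaster reasoned that a product lying above the reactant should displace the transition state toward the product. It expected the forming bond B1-C2 to be shorter than the breaking bond B1-C4, and it judged the transition state to be late.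

Hold those thoughts, and let us go through the calculation one question at a time. What does the path look like? The path has a single stage, and the saddle point on it has a single imaginary frequency of 241i cm-1. What does the motion over that saddle point consist of? Of the stretching of the two forming and breaking bonds in the imaginary mode, B1-C2 makes up 46%, and of the stretching of the two forming and breaking bonds in the imaginary mode, B1-C4 makes up 54%.

How long are the two bonds to boron at that point? Take the bond that forms. The calculation has a B1-C2 distance of 1.60 Å at the product end of the path and a B1-C2 distance of 1.84 Å at the transition state. The forecast of 2.08 Å for B1-C2 came out 0.24 Å too long.

Now take the bond that breaks. The optimised structures have a B1-C4 distance of 1.59 Å at the reactant end of the path and a B1-C4 distance of 1.87 Å at the transition state. The forecast of 2.25 Å for B1-C4 came out 0.38 Å too long.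

How far have the bonds come at the saddle point? Charges are IAO charges and bond orders are Wiberg bond orders in the IAO basis, at B3LYP-D3(BJ)/def2-SVP. Around boron we find B1-C2 with a bond order of 0.57 at the transition state and B1-C4 with a bond order of 0.54. Along the carbon chain we find C4-C5 with a bond order of 1.31 and C5-C2 with a bond order of 1.21. B1-C2 has covered 59% of the way to its product bond order, and B1-C4 has covered 46% of the way to its product bond order. On average the two forming and breaking bonds stand at 53% of their change in bond order, with a synchronicity of 0.87 at the transition state. For the position of the saddle point along the path, the blind forecast that the transition state would be late does not hold: the saddle point is central.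

That leaves your first question, the height of the climb. Energies are given in electronic energy at ωB97M-V/def2-TZVP//B3LYP-D3(BJ)/def2-SVP in the gas phase, unless something else is named, and a barrier is counted from the minimum at the reactant end of the path. The step comes with a 3.1 kcal/mol reaction energy in electronic energy between the minima at the two ends of the path at ωB97M-V/def2-TZVP//B3LYP-D3(BJ)/def2-SVP in the gas phase. Keeping the structures of the saddle point and of the minima on both sides as B3LYP-D3(BJ)/def2-SVP gave them, the barrier in electronic energy above the minimum at the reactant end of the path in the gas phase is 16.0 kcal/mol at B3LYP-D3(BJ)/def2-SVP, 17.4 kcal/mol at B3LYP/6-31G(d), 14.7 kcal/mol at ωB97X-D/6-311+G(d,p), 13.0 kcal/mol at ωB97X-D/def2-SVP and 12.9 kcal/mol at ωB97M-V/def2-TZVP. The blind forecast of 17.0 kcal/mol for the barrier in electronic energy above the minimum at the reactant end of the path at ωB97M-V/def2-TZVP//B3LYP-D3(BJ)/def2-SVP in the gas phase came out 4.1 kcal/mol too high.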